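Both carbons of the triple bond in `C[C:1]#[C:3]C`, C1 and C3, carry one methyl group each. In `CC(C)[S:8][OH:7]`, S8 carries an isopropyl group and is joined to O7, and O7 carries H7. The product is `CC(C)[S@@:8](/[C:3](C)=[CH:1]/C)=[O:7]`. As drawn, from left to right, this step is a syn addition of a sulfenic acid to an alkyne over five centres, giving the vinyl sulfoxide.

Which bonds change? Two bonds form, C1-H7 and C3-S8, and O7-H7 breaks: H7 passes from O7 to C1. C1-C3 is drawn triple in the alkyne and double in the product.

What do the reacting atoms hold in the product? C1 is an alkene carbon bearing the former H7 and a methyl group; C3 is an alkene carbon bearing S8 and a methyl group. S8 bears the isopropyl group, C3 and O7, and is drawn as a stereocentre. Its bond to O7 is drawn double.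

One level serves throughout, B3LYP-D3(BJ)/def2-SVP, and the energies are electronic; barriers are heights above the separated molecules; a solvent model enters by single points alone, on the geometries optimised in the gas phase. The barrier of this step is 11.5 kcal/mol in the gas phase, 13.1 kcal/mol in a conductor-like polarizable continuum model of toluene: a change of +1.6 kcal/mol. Taking the 338 counted steps of the class together, the shift of the barrier has +1.8 kcal/mol as its median and +1.4 kcal/mol to +2.1 kcal/mol as the span of eight in ten; this step belongs to those counted and lies within that span. If a further step of this class is in question, the barrier in the gas phase plus 1.8 kcal/mol serves as the estimate of the one in the conductor-like model of toluene; the margin on that is 0.4 kcal/mol, the farthest that the span runs from its median; the margin tells how well the one medium's barrier can stand in for the other's, nothing on the continuum model's accuracy. Carried out on this step, the rule gives 11.5 kcal/mol plus 1.8 kcal/mol, that is 13.3 kcal/mol; in the conductor-like model of toluene the calculation finds 13.1 kcal/mol, and that leaves 0.2 kcal/mol, inside the margin; without the 1.8 kcal/mol of the rule the gap is 1.6 kcal/mol.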